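In the reactant `C/[C:7](=[N:6]/[C:3](N)=[O:9])[CH2:4]C` the imine carbon C7 carries a methyl group and an ethyl group, whose methylene carbon is C4. C7 is doubly bonded to N6, and N6 is joined to the carbonyl carbon C3, which bears an amino group and the oxygen O9. In the product `C[C-:7]=[N+:6]=[C:3](N)[O:9][CH2:4]C` the ethyl group sits on O9, C7 is drawn with a negative formal charge and N6 with a positive one.

Which bonds must change? C4-C7 breaks and C4-O9 forms. The reacting atoms C4, C7, N6, C3 and O9 make up a ring of five atoms at the transition state. No hydrogen takes part in the shift.

What would one expect from the structures alone? The forecaster reasoned that a plain primary alkyl group has nothing to help it migrate. It thought that the charge-separated product should lie high above the reactant, and that the transition state should therefore come late. For the height, the forecaster expected a barrier near the upper range of thermal organic reactions. On the sequence, the forecaster argued that the ethyl group would have to loosen from C7 and swing across the nitrogen before oxygen came within reach, so that C4-C7 should change before C4-O9. It also expected one continuous stage, because the bridged arrangement that breaks the old bond should bring C4 toward O9 as well.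

Two conventions are needed before the path is followed. For what follows, energies are given in electronic energy at B3LYP-D3(BJ)/def2-SVP in the gas phase, unless something else is named, and a barrier is counted from the minimum at the reactant end of the path. Also, by bond order is meant the Wiberg bond order in the IAO basis, by charge the IAO charge.

Where do the atoms stand at the reactant end of the stretch? The thing to look at is the position of C4 between its two partners: 1% into the stretch of the path in which the bonds change, the electronic energy at B3LYP-D3(BJ)/def2-SVP in the gas phase stands at 24.3 kcal/mol above the minimum at the reactant end of the path; C4-O9 is 2.53 Å long (bond order 0.02), C4-C7 is 1.80 Å long (0.92).

How high is the top? The calculation gives a 99.7 kcal/mol barrier in electronic energy above the minimum at the reactant end of the path at B3LYP-D3(BJ)/def2-SVP in the gas phase. On the same geometries it gives a 103.0 kcal/mol barrier in electronic energy above the minimum at the reactant end of the path at ωB97M-V/def2-TZVP//B3LYP-D3(BJ)/def2-SVP in the gas phase. On the height: the blind forecast of 62.0 kcal/mol for the barrier in electronic energy above the minimum at the reactant end of the path at B3LYP-D3(BJ)/def2-SVP in the gas phase was 37.7 kcal/mol too low.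

Where on the path does this top lie? According to the calculation, the transition state comes at 69% of the stretch of the path in which the bonds change. On the position: the blind forecast that the transition state would be late does not hold: judged by how far the bond changes have come, the transition state is central.

What of the two bonds at C4? By the bond orders, C4-C7 is half changed at 58% of the stretch of the path in which the bonds change, and C4-O9 is half changed at 70% of that stretch. On the sequence: the blind forecast that C4-C7 would change before C4-O9 along the path has the numbers leaning in its favour: they put C4-C7 ahead, though not by enough on every measure for a firm call.

Does the path pause anywhere between the two ends? On its shape: the forecast that the path would run in one stage holds: along the path the bonds change in one stage.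

What remains is the product end, where C4 is again to be placed between C7 and O9: 100% into the stretch of the path in which the bonds change, the electronic energy at B3LYP-D3(BJ)/def2-SVP in the gas phase stands at 82.5 kcal/mol above the minimum at the reactant end of the path; C4-O9 is 1.49 Å long (bond order 0.87), C4-C7 is 2.69 Å long (0.04).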